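`C[O:8][CH2:2][O:7][N:3]=[CH2:4]`

I start with the bonds. C4-O8 forms. C2-O8 breaks. That is the whole list of bonds made and broken, so the methoxy oxygen O8 leaves one carbon and lands on another.

Let me place the atoms. The reactant is `C[O:8][CH2:2][O:7][N:3]=[CH2:4]`. O8 carries a methyl group and is bonded to the methylene carbon C2. C2 is bonded to O7, O7 to N3, and N3 is doubly bonded to the terminal methylene carbon C4. So the chain runs O8, C2, O7, N3, C4. The methoxy group sits at one end and its target carbon at the other.

Now the product, `C[O:8][CH2:4]/[N:3]=[O+:7]\[CH2-:2]`. O8 is on C4. C4-N3 drops to a single bond. N3 and O7 are now drawn with a double bond between them, O7 carries a formal positive charge, and C2 is left as a terminal methylene with a formal negative charge. No atom is lost; the step is an isomerisation, and the product is drawn with separated charges where the reactant has none.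

What does the saddle point look like? The reacting atoms O8, C2, O7, N3 and C4 form a ring of five atoms there. O8 bridges the two ends of the chain while it changes partners.

The saddle point and the minima on both sides were optimised at B3LYP-D3(BJ)/def2-SVP. Every other level is a single point on those geometries. Here my questions begin. How high is the barrier for this migration? By how much does the number move when I change the level? Does the reaction energy move too?

I fix the convention before any energy: the level is B3LYP-D3(BJ)/def2-SVP in the gas phase and the energies are given in electronic energy, unless something else is named; a barrier is counted from the minimum at the reactant end of the path.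

Shifts come next, level by level. I begin with the same method stripped of its dispersion term: going from B3LYP-D3(BJ)/def2-SVP to B3LYP/def2-SVP//B3LYP-D3(BJ)/def2-SVP, in electronic energy in the gas phase, moves the barrier, counted from the minimum at the reactant end of the path, by 1.0 kcal/mol, which counts as about the same. Then I change both method and basis set: going from B3LYP-D3(BJ)/def2-SVP to M06-2X/def2-TZVP//B3LYP-D3(BJ)/def2-SVP, in electronic energy in the gas phase, raises the barrier, counted from the minimum at the reactant end of the path, by 4.6 kcal/mol. One level remains, and going from B3LYP-D3(BJ)/def2-SVP to ωB97M-V/def2-TZVP//B3LYP-D3(BJ)/def2-SVP, in electronic energy in the gas phase, moves the barrier, counted from the minimum at the reactant end of the path, by 0.9 kcal/mol, which counts as about the same.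

Now the barriers themselves, in that order. In the calculation, on the geometries optimised at B3LYP-D3(BJ)/def2-SVP, the saddle point's and those of the minima on both sides, the barrier in electronic energy above the minimum at the reactant end of the path in the gas phase comes to 68.5 kcal/mol at B3LYP-D3(BJ)/def2-SVP, 69.5 kcal/mol at B3LYP/def2-SVP, 73.2 kcal/mol at M06-2X/def2-TZVP and 69.4 kcal/mol at ωB97M-V/def2-TZVP.

The reaction energies get their own paragraph. At the geometry's own level I find a reaction energy in electronic energy between the minima at the two ends of the path at B3LYP-D3(BJ)/def2-SVP in the gas phase that comes to 43.3 kcal/mol. The second level in my order has a reaction energy in electronic energy between the minima at the two ends of the path at B3LYP/def2-SVP//B3LYP-D3(BJ)/def2-SVP in the gas phase that comes to 43.4 kcal/mol. The third yields a reaction energy in electronic energy between the minima at the two ends of the path at M06-2X/def2-TZVP//B3LYP-D3(BJ)/def2-SVP in the gas phase that comes to 48.4 kcal/mol. The list closes with a reaction energy in electronic energy between the minima at the two ends of the path at ωB97M-V/def2-TZVP//B3LYP-D3(BJ)/def2-SVP in the gas phase that comes to 48.5 kcal/mol.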